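`CC(C)C[C@H:5]1[CH2:11][C@@H:1]2[CH:7]=[CH:2][C@H:4]1[CH:10]=[CH:3]2>>CC(C)C[CH:5]=[CH2:11].[cH:1]1[cH:7][cH:2][cH:4][cH:10][cH:3]1`

`O=C(C(F)(F)F)[C@@H:5]1[CH2:11][C@@H:1]2[CH:7]=[CH:2][C@H:4]1[CH:10]=[CH:3]2>>O=C(C(F)(F)F)[CH:5]=[CH2:11].[cH:1]1[cH:7][cH:2][cH:4][cH:10][cH:3]1`

As drawn, from left to right, either reaction is a retro-Diels-Alder loss of an alkene from a bicyclooctadiene to an arene.

What stays the same in both reactions is the bicyclic core. Bridgehead carbons C1 and C4 are linked by three bridges: the alkene carbons C7 and C2, the alkene carbons C3 and C10, and the saturated pair C11 and C5, with C11 a methylene on C1 and C5 a ring carbon on C4. Read from left to right, two bonds break, C1-C11 and C4-C5, and no new connection between atoms appears. C5-C11 rises to a double bond. The carbons C1, C7, C2, C4, C10 and C3 stay in one ring and end up as benzene, the same product for both members. One group is changed, and it sits on C5, an atom that loses a bond. In the isobutyl member, C5 carries an isobutyl group, attached through its methylene carbon. In the trifluoroacetyl member, C5 carries a trifluoroacetyl group, attached through its carbonyl carbon, which also bears a trifluoromethyl group. The other product keeps that group on C5: a terminal alkene with an isobutyl group from the isobutyl member, a trifluoromethyl vinyl ketone from the trifluoroacetyl member.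

A barrier means, for both members, the height above the reactant at its lowest located minimum; no structure is optimised anew for either level: the geometries are those of B3LYP-D3(BJ)/def2-SVP; electronic energy and the gas phase hold for every barrier here; no lower barrier is named where the two lie within 1.0 kcal/mol.

At B3LYP-D3(BJ)/def2-SVP one finds a barrier of 28.3 kcal/mol for the isobutyl member and of 18.2 kcal/mol for the trifluoroacetyl member: the trifluoroacetyl member has the lower one, by 10.1 kcal/mol.

The isobutyl member's barrier stands at 35.2 kcal/mol and the trifluoroacetyl member's at 26.8 kcal/mol at ωB97M-V/def2-TZVP: the two lie 8.4 kcal/mol apart, and the trifluoroacetyl member has the lower barrier.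

Set against B3LYP-D3(BJ)/def2-SVP, ωB97M-V/def2-TZVP moves the isobutyl member's barrier by +6.9 kcal/mol and the trifluoroacetyl member's by +8.6 kcal/mol: the gap (the trifluoroacetyl member's barrier less the isobutyl member's) goes from -10.1 kcal/mol to -8.4 kcal/mol and so moves by 1.7 kcal/mol.

For the 86 pairs counted in this class, which 83 reactions make up, barriers move by 6.7 kcal/mol in the median, gaps by 0.3 kcal/mol, each taken without its sign; in eight of ten pairs the gap moves by 0.9 kcal/mol at most; of the 35 pairs whose gap is called at B3LYP-D3(BJ)/def2-SVP, the order is kept at ωB97M-V/def2-TZVP by 34, turned round by none and too close to call for 1; the count holds this pair too.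

Turning to a further pair of the class, the gap at ωB97M-V/def2-TZVP is estimated as the gap at B3LYP-D3(BJ)/def2-SVP, plus or minus 0.9 kcal/mol in eight cases of ten; the barriers themselves move at least twice as far: 6.7 kcal/mol in the median against 0.3 kcal/mol; these numbers leave aside how near either level comes to the truth.

This pair's gap moves by 1.7 kcal/mol, beyond the 0.9 kcal/mol that eight of ten keep; the pair's order holds: the trifluoroacetyl member has the lower barrier at B3LYP-D3(BJ)/def2-SVP and at ωB97M-V/def2-TZVP.

How often such an estimate holds was counted on some computed cases of the class; for further cases it may hold less often.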